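`C/[N+:3]([O-:4])=[CH:8]/c1cccs1.FC(F)[C:7]#[CH:5]`

I start with the ring of reacting atoms at the saddle point: five atoms, N3, O4, C7, C5 and C8. Here is the reaction as drawn: `C/[N+:3]([O-:4])=[CH:8]/c1cccs1.FC(F)[C:7]#[CH:5]>>C[N:3]1[O:4][C:7](C(F)F)=[CH:5][C@H:8]1c1cccs1`. As drawn, from left to right, this step is a 1,3-dipolar cycloaddition of a nitrone to an alkyne.

Now I read the structures. N3 carries a methyl group and a formal positive charge. O4 carries a formal negative charge. C8 is double-bonded to N3 and bears the thiophene ring. C7 and C5 are the two ends of the triple bond, and C7 bears the difluoromethyl group. Two bonds form: C8-C5 and O4-C7. C8-N3 drops to a single bond. C5-C7 drops to a double bond.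

Next I pin down the structures themselves. The saddle point and the minima on both sides were optimised at B3LYP-D3(BJ)/def2-SVP. Every other level I use is a single point on those structures. How high is the barrier at the level of the optimisation? What is the reaction energy there? And what does each other level give for these two quantities?

What follows is electronic energy at B3LYP-D3(BJ)/def2-SVP in the gas phase, with each barrier counted from the complex of the two partners, wherever nothing else is named. For the barrier, the calculation finds a barrier that comes to 20.0 kcal/mol above the complex of the two partners, in electronic energy at B3LYP-D3(BJ)/def2-SVP in the gas phase. For the whole step I note a reaction energy of -33.2 kcal/mol between the minima at the two ends of the path, in electronic energy at B3LYP-D3(BJ)/def2-SVP in the gas phase.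

Now I strip off the dispersion term and take B3LYP/def2-SVP. This single point gives a barrier that comes to 21.1 kcal/mol above the complex of the two partners, in electronic energy at B3LYP/def2-SVP//B3LYP-D3(BJ)/def2-SVP in the gas phase. Beside it I write a reaction energy of -34.0 kcal/mol between the minima at the two ends of the path, in electronic energy at B3LYP/def2-SVP//B3LYP-D3(BJ)/def2-SVP in the gas phase. At B3LYP-D3(BJ)/def2-SVP, in electronic energy, the D3(BJ) dispersion term lowers the barrier, counted from the complex of the two partners, by 1.1 kcal/mol.

I move on to M06-2X/6-311+G(d,p). Here I get a barrier that comes to 21.0 kcal/mol above the complex of the two partners, in electronic energy at M06-2X/6-311+G(d,p)//B3LYP-D3(BJ)/def2-SVP in the gas phase. The two ends of the path stand at a reaction energy of -36.7 kcal/mol between the minima at the two ends of the path, in electronic energy at M06-2X/6-311+G(d,p)//B3LYP-D3(BJ)/def2-SVP in the gas phase.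

I keep that basis set and take ωB97X-D/6-311+G(d,p). The saddle point now comes out with a barrier that comes to 22.5 kcal/mol above the complex of the two partners, in electronic energy at ωB97X-D/6-311+G(d,p)//B3LYP-D3(BJ)/def2-SVP in the gas phase. The step as a whole has a reaction energy of -36.9 kcal/mol between the minima at the two ends of the path, in electronic energy at ωB97X-D/6-311+G(d,p)//B3LYP-D3(BJ)/def2-SVP in the gas phase. I write down the shift: going from B3LYP-D3(BJ)/def2-SVP to ωB97X-D/6-311+G(d,p)//B3LYP-D3(BJ)/def2-SVP, in electronic energy in the gas phase, raises the barrier, counted from the complex of the two partners, by 2.5 kcal/mol.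

One level remains, ωB97M-V/def2-TZVP. Its single point yields a barrier that comes to 20.5 kcal/mol above the complex of the two partners, in electronic energy at ωB97M-V/def2-TZVP//B3LYP-D3(BJ)/def2-SVP in the gas phase. For the step I record a reaction energy of -39.1 kcal/mol between the minima at the two ends of the path, in electronic energy at ωB97M-V/def2-TZVP//B3LYP-D3(BJ)/def2-SVP in the gas phase. I close with its shift: going from B3LYP-D3(BJ)/def2-SVP to ωB97M-V/def2-TZVP//B3LYP-D3(BJ)/def2-SVP, in electronic energy in the gas phase, moves the barrier, counted from the complex of the two partners, by 0.5 kcal/mol: the two values count as about the same.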